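I start with what is drawn. The reactant is `[CH2:1]=[C:2](/[CH:4]=[CH:3]\[CH3:8])C1OCCO1`. C2 carries the dioxolane ring, a five-membered ring with two oxygen atoms. C2 is also double-bonded to the methylene C1 and joined to C4. C4 and C3 share a cis double bond. C3 carries the methyl carbon C8, which bears H8.

Now the change. H8-C8 breaks. H8-C1 forms. C8-C3 rises to a double bond, and C3-C4 drops to a single bond. C4-C2 rises to a double bond, and C2-C1 drops to a single bond. The carbon chain stays as it is. The product is `C=C/C=C(\C)C1OCCO1`.

How high is the climb? The forecaster reasoned that the cis double bond already lets C8 and C1 come close. It thought the acetal on C2 should disturb the barrier hardly at all. The forecaster judged that the main cost would be stretching the bond from carbon to hydrogen while the chain stays flat.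

And the reaction energy? The forecaster expected a gain from exchanging the cis methyl arrangement for a trisubstituted alkene. It expected a cost from making a terminal vinyl group, so the step should release only a small amount of energy.

I need a convention: unless something else is named, an energy here is an electronic energy at ωB97M-V/def2-TZVP on geometries from B3LYP-D3(BJ)/def2-SVP in the gas phase, and a barrier is counted from the reactant at its lowest located minimum. On that footing the saddle point has a barrier in electronic energy above the reactant at its lowest located minimum at ωB97M-V/def2-TZVP//B3LYP-D3(BJ)/def2-SVP in the gas phase that comes to 36.2 kcal/mol. The blind forecast of 36.0 kcal/mol for the barrier in electronic energy above the reactant at its lowest located minimum at ωB97M-V/def2-TZVP//B3LYP-D3(BJ)/def2-SVP in the gas phase lies 0.2 kcal/mol under the calculated value and counts as a hit. For the balance of the two sides, the blind forecast of -3.0 kcal/mol for the reaction energy in electronic energy between the separate, relaxed molecules of the two sides at ωB97M-V/def2-TZVP//B3LYP-D3(BJ)/def2-SVP in the gas phase lies 1.3 kcal/mol over the calculated value and counts as a hit.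

Now I change the kind of energy. With vibrations in their ground state, going from electronic energy to electronic energy with zero-point energy at B3LYP-D3(BJ)/def2-SVP in the gas phase lowers the barrier, counted from the reactant at its lowest located minimum, by 3.0 kcal/mol. The enthalpy of activation is the difference in heat content between saddle point and reactant, thermal terms included. Here going from electronic energy to enthalpy at B3LYP-D3(BJ)/def2-SVP in the gas phase lowers the barrier, counted from the reactant at its lowest located minimum, by 3.6 kcal/mol. Next I find a barrier in free energy (harmonic, 1 atm) above the reactant at its lowest located minimum at ωB97M-V/def2-TZVP//B3LYP-D3(BJ)/def2-SVP in the gas phase that comes to 33.6 kcal/mol. With the low modes treated differently I get a barrier in free energy (low modes after Grimme, 1 atm) above the reactant at its lowest located minimum at ωB97M-V/def2-TZVP//B3LYP-D3(BJ)/def2-SVP in the gas phase that comes to 33.8 kcal/mol. At the other standard state the calculation gives a barrier in free energy (harmonic, 1 M) above the reactant at its lowest located minimum at ωB97M-V/def2-TZVP//B3LYP-D3(BJ)/def2-SVP in the gas phase that comes to 33.6 kcal/mol.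

Now the starting point of the count. From the end of the path itself there is a barrier in electronic energy above the minimum at the reactant end of the path at ωB97M-V/def2-TZVP//B3LYP-D3(BJ)/def2-SVP in the gas phase that comes to 37.1 kcal/mol.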